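Two small molecules meet in this case, and their reacting ends are easy to tell apart. The nitrone `C1CC1[N+:3](=[CH2:8])[O-:4]` has a cyclopropyl group on N3, which carries the formal positive charge. O4 is bonded to N3 and carries the formal negative charge, while C8 is a bare methylene end double-bonded to N3. The alkyne `CC(C)OC[C:9]#[CH:7]` offers two unlike carbons. C7 is the terminal carbon and bears hydrogen; C9 bears the isopropoxymethyl arm, whose ether oxygen is separated from C9 by one methylene carbon.

Both paths start from these two molecules, and both make one carbon-carbon bond and one carbon-oxygen bond. They part over which end of the alkyne goes to C8. One path closes the ring through two new bonds, C8-C9 and O4-C7. This is the substituted carbon at carbon path, drawn as `C1CC1[N+:3](=[CH2:8])[O-:4].CC(C)OC[C:9]#[CH:7]>>CC(C)OC[C:9]1=[CH:7][O:4][N:3](C2CC2)[CH2:8]1`. The other closes it through C8-C7 and O4-C9, the substituted carbon at oxygen path, and it gives `CC(C)OC[C:9]1=[CH:7][CH2:8][N:3](C2CC2)[O:4]1`. Either product is a five-membered ring with N3 and O4 as neighbours. In both paths C8-N3 drops to a single bond, and the triple bond of the alkyne becomes a double bond.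

From the structures the forecaster reasoned that C8 would be the more reactive end of the dipole toward a weakly activated triple bond. It thought that the frontier coefficient of the alkyne should be larger at the unsubstituted carbon C7. That match should favour a carbon-carbon bond between C8 and C7, with O4 going to C9. The alkoxymethyl arm would also stay away from the nitrogen side of the forming ring, the forecaster thought, but this distinction is mistaken, since C9 is the same number of bonds from N3 in both paths. The forecaster judged the ether oxygen too mildly withdrawing to reverse this tendency. The forecaster expected that the substituted carbon at oxygen path would have the lower barrier.

Unless something else is named, barriers are counted from the separated molecules and given in electronic energy, in the gas phase, at ωB97M-V/def2-TZVP//B3LYP-D3(BJ)/def2-SVP. The blind forecast that the substituted carbon at oxygen path would have the lower barrier does not hold: the barrier in electronic energy above the separated molecules at ωB97M-V/def2-TZVP//B3LYP-D3(BJ)/def2-SVP in the gas phase on the substituted carbon at carbon path, 11.7 kcal/mol, and that on the substituted carbon at oxygen path, 12.3 kcal/mol, are about the same.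

What do the two transition states look like? In each, the reacting atoms form a ring of five atoms. Seen one beside the other, the optimised structures show 2.13 Å for C8-C9 and 2.13 Å for O4-C7 at the transition state of the substituted carbon at carbon path, set against 2.12 Å for C8-C7 and 2.20 Å for O4-C9 at the transition state of the substituted carbon at oxygen path.

The gap between the two paths is the next question. The barrier in electronic energy above the separated molecules at ωB97M-V/def2-TZVP//B3LYP-D3(BJ)/def2-SVP in the gas phase of the substituted carbon at oxygen path and that of the substituted carbon at carbon path lie 0.6 kcal/mol apart, which counts as about the same. The substituted carbon at carbon path and the substituted carbon at oxygen path lie too close to name a winner.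

What, then, can be said of the two saddle points themselves? How far have the new bonds come there? Bond orders are Wiberg bond orders in the IAO basis, at B3LYP-D3(BJ)/def2-SVP. The mean share of their change in bond order that the two forming bonds have made at the transition state of the substituted carbon at carbon path, 33%, and that at the transition state of the substituted carbon at oxygen path, 32%, are about the same. The balance between the two forming bonds is a separate question, and here the synchronicity at the transition state of the substituted carbon at oxygen path, 0.81, is smaller than that at the transition state of the substituted carbon at carbon path, 0.89. As for the place of these saddle points along the way from reactants to product, the transition state is early in both paths.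

The products come next. In the ring of one product C9 is bonded to C8 and C7, and in the ring of the other to O4 and C7. The reaction energy in electronic energy between the separate, relaxed molecules of the two sides at ωB97M-V/def2-TZVP//B3LYP-D3(BJ)/def2-SVP in the gas phase on the substituted carbon at carbon path, -52.0 kcal/mol, is higher than that on the substituted carbon at oxygen path, -53.3 kcal/mol.

One further pair of barriers remains. The barrier in electronic energy above the separated molecules at B3LYP-D3(BJ)/def2-SVP in the gas phase on the substituted carbon at carbon path, 6.4 kcal/mol, and that on the substituted carbon at oxygen path, 7.2 kcal/mol, are about the same.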